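A: The forecaster saw the drawn structures and the bonds that change, and it saw no number of the calculation. No energy, no length and no charge reached it.

B: What is drawn?

A: The reactant is `CC(=O)N(C)[CH2:6][CH2:9][N+:2](C)(C)[O-:4]`. N2 carries two methyl groups and the oxide oxygen O4. C9 is bonded to N2, and C6 carries H6 and the amide nitrogen. In the step, H6-O4 forms, H6-C6 breaks, C9-N2 breaks, and C6-C9 rises to a double bond. The products are `C=CN(C)C(C)=O` and `CN(C)O`.

B: What role did the forecaster give the oxygen?

A: The forecaster reasoned that O4 would be a strong internal base for H6.

B: And the amide nitrogen on C6?

A: The forecaster argued, mistakenly, that its lone pair should stabilize the carbon end as H6 leaves; H6 leaves as a proton, and an amide nitrogen stabilizes an adjacent negative charge inductively, not through its lone pair. It also expected the conjugated product to lie lower than a simple alkene. On that reasoning, both effects should bring the barrier beneath that of the same oxide without the amide group.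

B: What shape did it give the saddle point?

A: The forecaster reasoned from the same premise that the stabilized carbon end should let H6 move somewhat toward O4. It pictured C9-N2 as moderately stretched and the proton as roughly midway across. It concluded that the transition state would be central.

B: How high is the barrier, then?

A: One convention comes first: unless something else is named, an energy here is an enthalpy at B3LYP-D3(BJ)/def2-TZVP on geometries from B3LYP-D3(BJ)/def2-SVP in the gas phase, and a barrier is counted from the reactant at its lowest located minimum. Keeping the structures of the saddle point and of the minima on both sides as B3LYP-D3(BJ)/def2-SVP gave them, the barrier in enthalpy above the reactant at its lowest located minimum in the gas phase is 17.8 kcal/mol at B3LYP-D3(BJ)/def2-SVP, 26.1 kcal/mol at M06-2X/6-311+G(d,p), 18.0 kcal/mol at PBE0-D3(BJ)/def2-SVP, 25.4 kcal/mol at ωB97X-D/6-311+G(d,p) and 21.0 kcal/mol at B3LYP-D3(BJ)/def2-TZVP. The blind forecast of 24.0 kcal/mol for the barrier in enthalpy above the reactant at its lowest located minimum at B3LYP-D3(BJ)/def2-TZVP//B3LYP-D3(BJ)/def2-SVP in the gas phase was 3.0 kcal/mol too high.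

B: And the two sides of the equation?

A: The step carries a -1.3 kcal/mol reaction energy in enthalpy between the separate, relaxed molecules of the two sides at B3LYP-D3(BJ)/def2-TZVP//B3LYP-D3(BJ)/def2-SVP in the gas phase.

B: Now the bonds to the moving hydrogen. Where does O4 stand?

A: The path closes with H6-O4 at 0.97 Å at the product end of the path. The optimised saddle structure has H6-O4 at 1.22 Å at the transition state. The forecast of 1.22 Å for H6-O4 was exactly right, which counts as a hit.

B: And the carbon side of that hydrogen?

A: The calculation starts from H6-C6 at 1.09 Å at the reactant end of the path and comes to H6-C6 at 1.40 Å at the transition state. The forecast of 1.38 Å for H6-C6 was 0.02 Å too short, which counts as a hit.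

B: What about the bond to the nitrogen?

A: The computed path opens with C9-N2 at 1.53 Å at the reactant end of the path and then has C9-N2 at 1.99 Å at the transition state. The four atoms H6, C6, C9 and N2 define an angle H6-C6-C9-N2 of -10° at the transition state.

B: What motion belongs to the saddle point?

A: It has a single imaginary frequency of 1305i cm-1. H6-O4 makes up 48% of the stretching of the three forming and breaking bonds in the imaginary mode, and H6-C6 makes up 51% of the stretching of the three forming and breaking bonds in the imaginary mode. C9-N2 makes up 0% of the stretching of the three forming and breaking bonds in the imaginary mode.

B: What do the electrons do on the way there?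

A: For these questions, charges are IAO charges and bond orders are Wiberg bond orders in the IAO basis, at B3LYP-D3(BJ)/def2-SVP. The oxygen starts with O4 with a charge of -0.71 e at the reactant end of the path and comes to O4 with a charge of -0.49 e at the transition state. The nitrogen starts with N2 with a charge of 0.28 e at the reactant end of the path and comes to N2 with a charge of 0.13 e at the transition state.

B: And the bond orders at the saddle point?

A: The calculation has H6-O4 with a bond order of 0.46, H6-C6 with a bond order of 0.42 and C9-N2 with a bond order of 0.46. The remaining bond appears as C6-C9 with a bond order of 1.34.

B: How does the path carry those bonds along?

A: Along the path the bonds change in one stage, and along the path H6-C6 and H6-O4 change together.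

B: Where does that leave the transition state on the path?

A: H6-O4 has made 55% of its change in bond order at the transition state, and H6-C6 has made 55% of its change in bond order. C9-N2 has made 49% of its change in bond order. The three forming and breaking bonds have made 53% of their change in bond order on average. The blind forecast that the transition state would be central holds: the transition state is central. With the geometries unchanged, a better level, ωB97M-V/def2-TZVP, gives this step a reaction energy of +2.1 kcal/mol in enthalpy. In enthalpy the step is therefore uphill, not downhill.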